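The forecaster thought of a dipolar cycloaddition the moment it saw these two molecules. Let us put them on the board: partner A is `CC/[N:4]=[N+:7](/C)[O-:3]`, which bears O3, N4 and N7, and partner B is `[CH2:8]=[CH2:1]`, which bears C1 and C8. In the first molecule, N4 carries the ethyl group and a double bond to N7. N7 carries the methyl group and a formal positive charge, and O3 carries a formal negative charge. C1 and C8 are the two ends of the double bond of ethylene. As drawn, N4-C8 and O3-C1 form, while N4-N7 and C8-C1 each drop to a single bond. The product is a ring of five atoms, running N4, N7, O3, C1, C8 and back to N4.

Now let us follow the forecaster's thinking on how hard this should be. The forecaster expected a reluctant dipole. It reasoned that the frontier orbitals would be poorly matched to an unactivated alkene. It argued too that the nitrogen-nitrogen double bond to be given up would be strong relative to the two new single bonds. To the forecaster, ethylene would offer no donor or acceptor group and hence no help from charge transfer. The forecaster concluded that the barrier should stand above that of readier dipoles.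

The contacts come next on the whiteboard. The forecaster expected the two forming bonds to be unequal. It reasoned that O3 would have the negative charge and the larger coefficient in the occupied frontier orbital, and that O3-C1 should be the shorter contact. It reasoned that N4-C8 should be the longer contact, given the alkyl group on N4 and the larger covalent radius of nitrogen. The forecaster judged the reaction moderately exothermic, and it expected a central transition state.

So we open the calculation and look at the saddle point. It comes with a single imaginary frequency of 487i cm-1, and the path runs in one stage. How long are the two contacts there? At the nitrogen end, the optimised structure has N4-C8 measuring 2.04 Å at the transition state. The forecast of 2.25 Å for N4-C8 came out 0.21 Å too long. Moving across the ring to the oxygen end, we find O3-C1 measuring 2.00 Å. The forecast of 2.10 Å for O3-C1 came out 0.10 Å too long, which counts as a hit. For scale, the finished ring has N4-C8 measuring 1.47 Å at the product end of the path and O3-C1 measuring 1.43 Å.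

Lengths alone leave us wanting a second measure, so we bring in bond orders and charges, and the charges are IAO charges and the bond orders are of Wiberg's kind, in the IAO basis, at B3LYP-D3(BJ)/def2-SVP. At the saddle point we have N4-C8 with a bond order of 0.47 at the transition state and O3-C1 with a bond order of 0.44. Beside them stand N4-N7 with a bond order of 1.29, C8-C1 with a bond order of 1.46 and N7-O3 with a bond order of 1.21. Put on a common scale, N4-C8 stands at 47% of its change in bond order, and O3-C1 stands at 45% of its change in bond order. Averaging the pair, the two forming bonds have made 46% of their change in bond order on average. The blind forecast that the transition state would be central holds: the saddle point is central.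

What about the two new bonds relative to each other? At the transition state, N4-C8 and O3-C1 are about equally far along, and along the path N4-C8 and O3-C1 change together. The imaginary mode tells the same thing in its own terms: N4-C8 makes up 53% of the stretching of the two forming bonds in the imaginary mode, and O3-C1 makes up 47% of the stretching of the two forming bonds in the imaginary mode. How much charge crosses between the molecules at this point? Looking at the two partners, partner B has given up 0.07 e of charge at the transition state, and partner A has taken up 0.07 e of charge at the transition state.

That leaves the energy, and we need a convention for it: energies are given in electronic energy at ωB97M-V/def2-TZVP//B3LYP-D3(BJ)/def2-SVP in the gas phase, unless something else is named, and a barrier is counted from the separated molecules. Across the whole step, the calculation gives a reaction energy of -18.4 kcal/mol in electronic energy between the separate, relaxed molecules of the two sides at ωB97M-V/def2-TZVP//B3LYP-D3(BJ)/def2-SVP in the gas phase. How is the climb built up at the saddle point? The 27.0 kcal/mol of electronic energy to distort partner A, the 10.0 kcal/mol of electronic energy to distort partner B and the electronic interaction energy of -16.0 kcal/mol between them add up to the barrier of 21.0 kcal/mol in electronic energy above the separated molecules at B3LYP-D3(BJ)/def2-SVP in the gas phase. And how high does the climb come out at each method we have? The barrier in electronic energy above the separated molecules in the gas phase, always with the saddle point and the minima on both sides as optimised at B3LYP-D3(BJ)/def2-SVP, comes to 21.0 kcal/mol at B3LYP-D3(BJ)/def2-SVP, 25.1 kcal/mol at B3LYP-D3(BJ)/def2-TZVP, 25.8 kcal/mol at M06-2X/def2-TZVP, 26.4 kcal/mol at ωB97X-D/6-311+G(d,p) and 25.8 kcal/mol at ωB97M-V/def2-TZVP. The blind forecast of 27.0 kcal/mol for the barrier in electronic energy above the separated molecules at ωB97M-V/def2-TZVP//B3LYP-D3(BJ)/def2-SVP in the gas phase came out 1.2 kcal/mol too high, which counts as a hit.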